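Notes to self, one pair of reactions.

The 4-pyridyl member: `C[C:8](=[O:7])[C@@H:4](c1ccncc1)[SiH3:2]>>C/[C:8]([O:7][SiH3:2])=[CH:4]\c1ccncc1`

The dimethoxymethyl member: `COC(OC)[C@H:4]([SiH3:2])[C:8](C)=[O:7]>>COC(OC)/[CH:4]=[C:8](\C)[O:7][SiH3:2]`

The two reactions shown share their class: either one, taken from left to right as drawn, is a 1,3-shift of a silyl group from carbon to oxygen.

Same in both: the four atoms Si2, C4, C8 and O7, and the methyl group on C8. The left-hand side of either member is a ketone. C8 is the carbonyl carbon, double-bonded to O7, and the carbon next to it, C4, carries one hydrogen, the silyl group through Si2, and the varied group. The right-hand side of either member is an alkene with a silyloxy group on it: O7 is bonded to both Si2 and C8, and C8 is double-bonded to C4. The changes are alike for both members. Si2-O7 forms, a bond the left-hand side lacks. Si2-C4 breaks. C8-O7 drops to a single bond. C4-C8 rises to a double bond.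

The one group changed is the substituent on C4. In the 4-pyridyl member it is a six-membered ring with one nitrogen, bonded through the ring carbon opposite that nitrogen. In the dimethoxymethyl member it is a carbon carrying one hydrogen and two methoxy groups, bonded through that carbon. On both sides of both reactions this group sits directly on C4, an atom whose bonds change.

The structures of reactants and products were optimised once, at B3LYP-D3(BJ)/def2-SVP, and both levels use them; lower means more negative or less positive, and a lower member is named only where the two differ by more than 1.0 kcal/mol; either member's reaction energy is a difference between the reactant and the product, each at its lowest located minimum: right-hand side less left-hand side; only the level changes; the reaction energies stay electronic and in the gas phase.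

The reaction energies at B3LYP/def2-SVP are -10.6 kcal/mol (the 4-pyridyl member) and -6.6 kcal/mol (the dimethoxymethyl member), so that the 4-pyridyl member lies 4.0 kcal/mol lower.

At B3LYP-D3(BJ)/def2-SVP, -8.5 kcal/mol is computed as the reaction energy of the 4-pyridyl member, -4.9 kcal/mol as that of the dimethoxymethyl member: the 4-pyridyl member is lower in reaction energy by 3.6 kcal/mol.

On paper, the dimethoxymethyl member's reaction forwards and the 4-pyridyl member's backwards add up to an exchange, whose energy is the dimethoxymethyl member's reaction energy less the 4-pyridyl member's.

Putting B3LYP-D3(BJ)/def2-SVP in place of B3LYP/def2-SVP shifts the 4-pyridyl member's reaction energy by +2.1 kcal/mol and the dimethoxymethyl member's by +1.7 kcal/mol; with its sign, the difference is +4.0 kcal/mol before and +3.6 kcal/mol after the change, 0.4 kcal/mol apart.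

In this class, where 196 pairs of 185 reactions are counted, the median shift of a reaction energy is 1.4 kcal/mol in size, the median change of a difference 0.6 kcal/mol; eight in ten differences change by 1.4 kcal/mol or less; 156 pairs can be ranked at B3LYP/def2-SVP, and at B3LYP-D3(BJ)/def2-SVP the ranking is unchanged in 135, reversed in none and lost, as too close, in 21; that count includes this pair.

On a further pair from this class, the difference at B3LYP/def2-SVP serves as the estimate at B3LYP-D3(BJ)/def2-SVP, to within 1.4 kcal/mol eight times out of ten; of the 156 ranked pairs the ranking survives in 135; single reaction energies are shifted at least twice as much, 1.4 kcal/mol against 0.6 kcal/mol in the median; what is measured is the change of level, not the error of either level.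

In this pair the difference changes by 0.4 kcal/mol, within the rule's 1.4 kcal/mol; the 4-pyridyl member stays the lower member, at B3LYP/def2-SVP and at B3LYP-D3(BJ)/def2-SVP.

How often such an estimate holds was counted on some computed cases of the class; for further cases it may hold less often.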